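The bonds to be made and broken can be read from the drawing `COC(=O)c1ccc(S[C:7]([O:4][CH2:2][CH:3]=[CH2:6])=[S:8])cc1>>COC(=O)c1ccc(S[C:7](=[O:4])[S:8][CH2:6][CH:3]=[CH2:2])cc1`: S8-C6 has to be made and O4-C2 has to be broken.

As drawn, from left to right, this step is a [3,3] rearrangement of an O-allylic thiono compound to the S-allylic thiolo compound, drawn as one step.

What is the reactant? Its centre is C7, a carbon with three neighbours: S8 by a double bond, O4 by a single bond, and a second sulfur atom, unlabelled, by a single bond. O4 carries an allyl chain. In this chain, C2 is the methylene carbon bonded to O4, C3 is the carbon in the middle, and C6 is the methylene end, joined to C3 by a double bond.

What stands at the far side of the unlabelled sulfur? That atom is bonded to a benzene ring of six carbons. The ring carbon opposite the sulfur bears a methyl ester group, attached through its carbonyl carbon.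

What sits on the carbons of the allyl chain? C2 and C6 carry two hydrogens each and C3 carries one; the chain has no further substituent.

What does the drawing ask of the other bonds between the reacting atoms? C7-O4 rises to a double bond and S8-C7 drops to a single bond. C2-C3 rises to a double bond and C3-C6 drops to a single bond.

What is the product? C7 is a carbonyl carbon with O4 as its oxygen, flanked by two sulfur atoms. S8 links C7 to the allyl chain through C6, and C2 is the methylene end of that chain.

Every barrier is taken from the reactant at its lowest located minimum; one level serves throughout, B3LYP-D3(BJ)/def2-SVP, and the energies are electronic; every structure stays as optimised in the gas phase; a solvent model changes the energy alone. From the gas phase to a conductor-like polarizable continuum model of acetonitrile this step's barrier goes from 24.9 kcal/mol to 22.9 kcal/mol; the shift with the change of medium is -2.0 kcal/mol. Looking at all 367 counted steps of this class, the shift of the barrier has -1.6 kcal/mol as its median and -2.5 kcal/mol to -0.5 kcal/mol as the span of eight in ten; this step is one of the counted; it lies within that span. With a further step of the class in view, its barrier in the gas phase less 1.6 kcal/mol stands for the one in the conductor-like model of acetonitrile, the margin being 1.1 kcal/mol, the farthest that the span runs from its median; the margin tells how well the one medium's barrier can stand in for the other's, nothing on the continuum model's accuracy; more than half of the median shift is margin here (1.1 kcal/mol of 1.6 kcal/mol): the direction carries to a further step, the size much less so. With this step's own numbers the rule reads 24.9 kcal/mol less 1.6 kcal/mol, or 23.3 kcal/mol; in the conductor-like model of acetonitrile the calculation finds 22.9 kcal/mol; the two lie 0.4 kcal/mol apart, inside the margin; had nothing been taken off, 2.0 kcal/mol would lie between the two.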